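Where on its path does the saddle point of the step `C1CCC[C:4](=[O+:1][O-:8])CC1.[OH2:7]>>C1CCC[C:4]([O:1][OH:8])([OH:7])CC1` lie, and how does that place stand among the steps of its class?

The bonds to be made are C4-O7 and O8-H7, and the bond to be broken is O7-H7. As drawn, from left to right, this step is a gas-phase addition of the O-H bond of a single water or alcohol molecule across a carbonyl oxide.

The carbonyl oxide `[O-:8][O+:1]=[C:4]1CCCCCC1` is built on a ring of seven carbon atoms, and that ring carries no further group. C4 is the ring carbon that bears the oxygen chain. Its two neighbours in the ring are methylene groups, and it has no hydrogen of its own. C4 is double-bonded to O1, which bears a formal positive charge. O1 is joined in turn to O8, the terminal oxygen, which bears a formal negative charge. The reacting part of this molecule is therefore the chain of atoms C4, O1 and O8.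

The other molecule is water, `[OH2:7]`. Its oxygen is O7, which carries H7 and a second hydrogen.

Now the account of the step. O7 attaches to C4, so C4-O7 forms. H7 leaves O7, so O7-H7 breaks, and H7 goes to the terminal oxygen, where O8-H7 forms. One water molecule thus delivers its two parts to the two ends of the chain: O7 to the carbon end and H7 to the oxygen end. C4-O1 drops to a single bond. O1 remains joined to both C4 and O8, and the second hydrogen stays on O7.

The product is `[OH:8][O:1][C:4]1([OH:7])CCCCCC1`, and it has no formal charges. C4 now has four neighbours, all held by single bonds: O1, O7 and its two ring methylene groups. O7 stands on C4 as a hydroxyl group. O1, O8 and H7 make up a hydroperoxy group on that same carbon. The ring of seven carbon atoms comes through the step unchanged.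

How far a bond has come means the share that it has made of its change in Wiberg bond order between the path's two ends; energies are electronic, at B3LYP-D3(BJ)/def2-SVP, in the gas phase, counted from the complex of the two partners. This step's barrier is 7.7 kcal/mol and its reaction energy -30.7 kcal/mol. At the saddle point C4-O7 measures 2.02 Å (bond order 0.33), O8-H7 measures 1.41 Å (bond order 0.31) and O7-H7 measures 1.10 Å (bond order 0.58). On the mean the three forming and breaking bonds have come 29% of their way at the saddle point; the 79 steps of its class computed alike show a median of 27%, eight of ten between 20% and 32%: this step lies inside that span. Up to a reaction energy of -31.0 kcal/mol, their median, these steps make up the more downhill half, with saddle points at a median of 23%; the other half at 29%: in this class the bonds have come less far at the saddle points of the more downhill steps; this step is of the less downhill half. Its class beside two others computed alike, in the order of their median reaction energies; each gives that median and the median of how far the bonds have come at the saddle points: 223 steps of the kind a Curtius rearrangement: -47.6 kcal/mol, 34%; this step's own class, 79 steps: -31.0 kcal/mol, 27%; 147 steps of the kind a Nazarov cyclisation: -5.0 kcal/mol, 41%. Within 7 points of the median of this step's class: there lie eight of ten or more of its steps, and so much a next step of the class has to allow for; less far the more downhill that next step is. At the more reliable ωB97M-V/def2-TZVP the median reaction energy for the Curtius rearrangement would be about -56 kcal/mol in place of -47.6 kcal/mol.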